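The forecaster's opening thought on seeing `CC[C:4]1=[C:5](c2ccccc2)[O:7][C:2](=[O:8])[C:10]1=[O:6]>>CC[C:4]([C:5](c1ccccc1)=[O:7])=[C:10]=[O:6].[C-:2]#[O+:8]` concerned the carbon that has to leave. The left side is a five-membered ring of C4, C5, O7, C2 and C10, with an ethyl group on C4 and a phenyl group on C5. C2 carries the carbonyl oxygen O8, and C10 carries the carbonyl oxygen O6. As drawn, from left to right, this step is a loss of carbon monoxide from a furan-2,3-dione to an alpha-oxoketene. Two bonds break as drawn, O7-C2 and C2-C10, and C2 departs with O8 as `[C-]#[O+]`. What stays behind is `CC[C:4](=[C:10]=[O:6])[C:5](=[O:7])c1ccccc1`, with O7 a carbonyl oxygen on C5 and C10 the ketene carbon bonded to O6 and C4.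

The forecaster reasoned that C2-C10 should be weak in the reactant because it would join two electron-poor carbonyl carbons. It expected C2-C10 to have stretched the more of the two at the transition state. The forecaster argued that O7-C2 should lag because the departing fragment would still lean on the ring oxygen and O7 would have to wait to become a carbonyl oxygen on C5. The forecaster judged that two sigma bonds lost against two pi bonds gained should set the barrier, and that the phenyl group and the ethyl group should lower it. The forecaster concluded that the transition state should lie midway along the path.

Each of these claims needs its own test. Does one saddle point join the two ends of the path? The calculation locates a transition state with a single imaginary frequency of 219i cm-1. Along the path the bonds change in one stage.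

How long are the two breaking bonds there? Take the carbon-carbon bond: the path opens with C2-C10 measuring 1.55 Å at the reactant end of the path and arrives at C2-C10 measuring 2.12 Å at the transition state. The forecast of 2.05 Å for C2-C10 is 0.07 Å shorter than the calculated value and counts as a hit. The carbon-oxygen bond has to be read in the same way. The optimised structures give O7-C2 measuring 1.38 Å at the reactant end of the path and O7-C2 measuring 2.11 Å at the transition state. The forecast of 1.75 Å for O7-C2 is 0.36 Å shorter than the calculated value. The expectation that C2-C10 would have stretched the more of the two does not hold: O7-C2 has lengthened more from its starting value. How do the two bonds share the motion across the saddle point? Of the stretching of the two breaking bonds in the imaginary mode, C2-C10 makes up 63%.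

A sceptic still has to ask how much bonding is left at those distances. The charges are IAO charges and the bond orders are of Wiberg's kind, in the IAO basis, at B3LYP-D3(BJ)/def2-SVP. The saddle point keeps O7-C2 with a bond order of 0.23 at the transition state and C2-C10 with a bond order of 0.33. Along each bond's own course, O7-C2 stands at 78% of its change in bond order, and C2-C10 stands at 63% of its change in bond order. The two breaking bonds have made 71% of their change in bond order on average. The blind forecast that the transition state would be central does not hold: the saddle point is late. As to the sequence, along the path C2-C10 lags behind O7-C2. The blind forecast that O7-C2 would lag therefore does not hold.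

What has happened meanwhile in the remaining chain and in the leaving fragment? The chain has O7-C5 with a bond order of 1.59 at the transition state and C10-O6 with a bond order of 1.95. The leaving fragment has C2-O8 with a bond order of 2.40.

One question remains open, and it concerns energy. Energies are given in enthalpy at ωB97M-V/def2-TZVP//B3LYP-D3(BJ)/def2-SVP in the gas phase, unless something else is named, and a barrier is counted from the minimum at the reactant end of the path. Between the two ends of the path the calculation places a 15.3 kcal/mol reaction energy in enthalpy between the minima at the two ends of the path at ωB97M-V/def2-TZVP//B3LYP-D3(BJ)/def2-SVP in the gas phase. How high is the pass between them? The climb comes out as a barrier in enthalpy above the minimum at the reactant end of the path at ωB97M-V/def2-TZVP//B3LYP-D3(BJ)/def2-SVP in the gas phase that comes to 31.3 kcal/mol. The blind forecast of 32.0 kcal/mol for the barrier in enthalpy above the minimum at the reactant end of the path at ωB97M-V/def2-TZVP//B3LYP-D3(BJ)/def2-SVP in the gas phase lies 0.7 kcal/mol over the calculated value and counts as a hit.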